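`CS/[CH:8]=[CH:5]/[CH:6]=[CH2:1].CC(=O)OC[CH:2]=[O:9]`

The question is how high the barrier of one reaction step stands at each of three levels of theory, and how far those barriers differ.

A methylthio group sits on C8, at one terminus of the diene chain, and C5 and C6 are the chain's inner carbons. C1, at the other terminus, is a methylene end. In the aldehyde, C2 carries the acetoxymethyl group and is double-bonded to O9. The step as drawn is `CS/[CH:8]=[CH:5]/[CH:6]=[CH2:1].CC(=O)OC[CH:2]=[O:9]>>CS[C@H:8]1[CH:5]=[CH:6][CH2:1][O:9][C@@H:2]1COC(C)=O`. As drawn, from left to right, this step is a hetero-Diels-Alder reaction of a diene with a heterodienophile.

C8-C2 and C1-O9 are the two bonds that form, so a six-membered ring closes with O9 as a ring member. The C2-O9 double bond drops to a single bond. Within the chain, C5-C6 rises to a double bond, while C8-C5 and C6-C1 each drop to a single bond. At the saddle point the reacting atoms form a ring of six atoms, and its shape is exo, with the acetoxymethyl group as reference.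

The saddle point and the minima on both sides were optimised at B3LYP-D3(BJ)/def2-SVP; the other two levels are single points on those geometries. What barrier does the geometry's own level give? What do the other two levels give for this saddle point, and in which direction and by how much does each stand apart from the first value?

The setting, unless another is named: electronic energy, B3LYP-D3(BJ)/def2-SVP, the gas phase, with a barrier measured from the separated molecules. The geometry's own level yields a 17.9 kcal/mol barrier at B3LYP-D3(BJ)/def2-SVP in the gas phase, in electronic energy, above the separated molecules. The first single point gives a 20.0 kcal/mol barrier at M06-2X/6-31G(d)//B3LYP-D3(BJ)/def2-SVP in the gas phase, in electronic energy, above the separated molecules. The second single point returns a 21.4 kcal/mol barrier at PBE0-D3(BJ)/def2-TZVP//B3LYP-D3(BJ)/def2-SVP in the gas phase, in electronic energy, above the separated molecules.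

What happens at the product end of the step? The geometry's own level assigns a -28.6 kcal/mol reaction energy at B3LYP-D3(BJ)/def2-SVP in the gas phase, in electronic energy, between the separate, relaxed molecules of the two sides. The first single point yields a -34.8 kcal/mol reaction energy at M06-2X/6-31G(d)//B3LYP-D3(BJ)/def2-SVP in the gas phase, in electronic energy, between the separate, relaxed molecules of the two sides. The second arrives at a -28.8 kcal/mol reaction energy at PBE0-D3(BJ)/def2-TZVP//B3LYP-D3(BJ)/def2-SVP in the gas phase, in electronic energy, between the separate, relaxed molecules of the two sides.

How far does each single-point barrier stand from the barrier at the geometry's own level? For the first single point, in electronic energy in the gas phase, the change from B3LYP-D3(BJ)/def2-SVP to M06-2X/6-31G(d)//B3LYP-D3(BJ)/def2-SVP raises the barrier, counted from the separated molecules, by 2.1 kcal/mol. For the second, in electronic energy in the gas phase, the change from B3LYP-D3(BJ)/def2-SVP to PBE0-D3(BJ)/def2-TZVP//B3LYP-D3(BJ)/def2-SVP raises the barrier, counted from the separated molecules, by 3.5 kcal/mol.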